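Two bonds have to be broken in `CC[C:2]1=[C:7](C)[C@H:5]2[N:9]=[N:1][C@:11]1(C)[N:10]=[N:4]2>>CC[c:2]1[c:11](C)[n:1][n:9][cH:5][c:7]1C.[N:4]#[N:10]`: C11-N10 and N4-C5. As drawn, from left to right, this step is a retro-Diels-Alder loss of dinitrogen from the bicyclic adduct of an azine and an alkyne. The reactant `CC[C:2]1=[C:7](C)[C@H:5]2[N:9]=[N:1][C@:11]1(C)[N:10]=[N:4]2` is a bicycle with C5 and C11 as its bridgeheads, joined by three bridges of two atoms each: C7 double-bonded to C2, N9 double-bonded to N1, and N4 double-bonded to N10. Each ring of the drawn bicycle has six atoms. C5 carries a hydrogen and C11 a methyl group. On the carbon bridge, C7 bears a methyl group and is attached to C5, while C2 bears an ethyl group and is attached to C11. Both bonds that break run from a bridgehead to the bridge of N4 and N10, and that bridge becomes the molecule `[N:4]#[N:10]`, in which N10-N4 rises to a triple bond. The other six atoms, C2, C11, N1, N9, C5 and C7, make up the new pyridazine ring of `CC[c:2]1[c:7](C)[cH:5][n:9][n:1][c:11]1C`. In it, C11 is bonded to N1, C2 and its methyl group, and C5 to N9, C7 and its hydrogen. C11-N1, C11-C2, C5-N9 and C5-C7 gain double-bond character, and N9-N1 and C2-C7, each drawn double in the reactant, are now bonds of that ring. One level throughout, B3LYP-D3(BJ)/def2-SVP, geometries and harmonic frequencies included; 298.15 K, an ideal gas at 1 atm; in this class one molecule passes through the saddle point; each barrier is taken from the reactant at its lowest located minimum. Zero-point energy, thermal enthalpy and entropy all change on the way up; the first two changes, and minus the temperature times the third, make the electronic barrier a free energy of activation. This step's barrier: 1.3 kcal/mol in electronic energy, 0.5 kcal/mol in free energy; the correction is -0.8 kcal/mol. Counted over 53 of the class's steps, the correction has a median of -0.8 kcal/mol; the middle four fifths reach from -1.0 kcal/mol to -0.7 kcal/mol; the step told here lies inside that range. To estimate a further step of this class, take 0.8 kcal/mol off its electronic barrier and expect to be within 0.2 kcal/mol, as for at least four in five counted steps. Checked on this step itself: 0.5 kcal/mol from the rule, 0.5 kcal/mol from the calculation, a distance of 0.0 kcal/mol, inside the margin.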